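Which groups sit on the reacting atoms? In `[CH:8]#[N+:2][S-:1]`, C8 carries one hydrogen and a triple bond to N2, N2 bears the formal plus charge, and S1 at the far end bears the formal minus. The alkene `[CH:5]1=[C:7](c2cccnc2)CCC1` is a five-membered carbon ring with a pyridine ring attached. That pyridine ring stands on C7, and C7 is double-bonded to C5, which carries one hydrogen.

What has to change? The reaction as drawn is `[CH:8]#[N+:2][S-:1].c1cncc([C:7]2=[CH:5]CCC2)c1>>c1cncc([C@:7]23CCC[C@H:5]2[S:1][N:2]=[CH:8]3)c1`. C8-C7 forms and S1-C5 forms, while C7-C5 drops to a single bond and C8-N2 drops to a double bond. The step drawn here, read from left to right, is a 1,3-dipolar cycloaddition of a nitrile sulfide to an alkene.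

What would one foresee from these structures alone? The forecaster reasoned that the dipole was reactive, with a weak nitrogen-sulfur linkage and a high-lying occupied orbital. It expected the pyridine ring to lower the acceptor level of the alkene and so help the interaction. The forecaster thought that the dipole would have to bend and that the alkene would give up some conjugation energy. It expected the pyridine ring to twist out of conjugation as C7 became tetrahedral. The forecaster reasoned that two new sigma bonds would replace one pi bond of the alkene and one of the dipole. It expected a high-energy, charge-separated dipole to give a neutral cyclic product, with energy released.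

How high is the barrier? Here energies are given in electronic energy at ωB97M-V/def2-TZVP//B3LYP-D3(BJ)/def2-SVP in the gas phase, unless something else is named, and a barrier is counted from the separated molecules. The calculation finds a 7.4 kcal/mol barrier in electronic energy above the separated molecules at ωB97M-V/def2-TZVP//B3LYP-D3(BJ)/def2-SVP in the gas phase. The blind forecast of 16.0 kcal/mol for the barrier in electronic energy above the separated molecules at ωB97M-V/def2-TZVP//B3LYP-D3(BJ)/def2-SVP in the gas phase came out 8.6 kcal/mol too high.

Does that number stay put when the kind of energy changes? Zero-point energy comes in next, and the step has an 8.7 kcal/mol barrier in electronic energy with zero-point energy above the separated molecules at ωB97M-V/def2-TZVP//B3LYP-D3(BJ)/def2-SVP in the gas phase. Enthalpy brings a 7.8 kcal/mol barrier in enthalpy above the separated molecules at ωB97M-V/def2-TZVP//B3LYP-D3(BJ)/def2-SVP in the gas phase. The free energy of the same saddle point yields a 20.3 kcal/mol barrier in free energy (harmonic, 1 atm) above the separated molecules at ωB97M-V/def2-TZVP//B3LYP-D3(BJ)/def2-SVP in the gas phase. The treatment of low modes after Grimme places each vibration's entropy between that of a harmonic oscillator and that of a free rotor, the softer vibrations lying closer to the rotor, while zero-point energy and enthalpy stay harmonic. This treatment yields a 20.6 kcal/mol barrier in free energy (low modes after Grimme, 1 atm) above the separated molecules at ωB97M-V/def2-TZVP//B3LYP-D3(BJ)/def2-SVP in the gas phase. The other standard state brings an 18.4 kcal/mol barrier in free energy (harmonic, 1 M) above the separated molecules at ωB97M-V/def2-TZVP//B3LYP-D3(BJ)/def2-SVP in the gas phase, and with Grimme's low modes an 18.7 kcal/mol barrier in free energy (low modes after Grimme, 1 M) above the separated molecules at ωB97M-V/def2-TZVP//B3LYP-D3(BJ)/def2-SVP in the gas phase. On the level of the geometries, going from electronic energy to free energy (harmonic, 1 atm) at B3LYP-D3(BJ)/def2-SVP in the gas phase raises the barrier, counted from the separated molecules, by 12.9 kcal/mol.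

What does the level of theory do to the bare barrier? Keeping the structures of the saddle point and of the minima on both sides as B3LYP-D3(BJ)/def2-SVP gave them, the barrier in electronic energy above the separated molecules in the gas phase is 3.0 kcal/mol at B3LYP-D3(BJ)/def2-SVP, 7.0 kcal/mol at M06-2X/6-31G(d), 4.4 kcal/mol at PBE0-D3(BJ)/def2-TZVP, 7.9 kcal/mol at ωB97X-D/6-311+G(d,p) and 7.4 kcal/mol at ωB97M-V/def2-TZVP. Set against B3LYP-D3(BJ)/def2-SVP, M06-2X/6-31G(d)//B3LYP-D3(BJ)/def2-SVP raises the barrier, counted from the separated molecules, by 4.1 kcal/mol, both in electronic energy in the gas phase. Set against B3LYP-D3(BJ)/def2-SVP, PBE0-D3(BJ)/def2-TZVP//B3LYP-D3(BJ)/def2-SVP raises the barrier, counted from the separated molecules, by 1.5 kcal/mol, both in electronic energy in the gas phase. Set against B3LYP-D3(BJ)/def2-SVP, ωB97X-D/6-311+G(d,p)//B3LYP-D3(BJ)/def2-SVP raises the barrier, counted from the separated molecules, by 5.0 kcal/mol, both in electronic energy in the gas phase.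

Where does the step lead? The path closes with a reaction energy in electronic energy between the minima at the two ends of the path at ωB97M-V/def2-TZVP//B3LYP-D3(BJ)/def2-SVP in the gas phase that comes to -45.6 kcal/mol. The geometry's own level shows a reaction energy in electronic energy between the minima at the two ends of the path at B3LYP-D3(BJ)/def2-SVP in the gas phase that comes to -36.2 kcal/mol. The two sides also have a reaction energy in electronic energy between the separate, relaxed molecules of the two sides at ωB97M-V/def2-TZVP//B3LYP-D3(BJ)/def2-SVP in the gas phase that comes to -51.8 kcal/mol. The blind forecast of -48.0 kcal/mol for the reaction energy in electronic energy between the separate, relaxed molecules of the two sides at ωB97M-V/def2-TZVP//B3LYP-D3(BJ)/def2-SVP in the gas phase came out 3.8 kcal/mol too high.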